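`C1CC([C:1]#[C:3][CH2:5][O:8][CH:6]=[CH2:4])C1`

A four-membered carbon ring sits on the alkyne carbon C1 of the reactant `C1CC([C:1]#[C:3][CH2:5][O:8][CH:6]=[CH2:4])C1`, and the step as drawn leads to the product `C1CC([C:1]([CH2:4][CH:6]=[O:8])=[C:3]=[CH2:5])C1`. The step drawn here, read from left to right, is a propargyl Claisen-type [3,3]-sigmatropic rearrangement to an allene.

The reactant is an ether with two different carbon arms on O8. One arm is a vinyl group: C6 carries one hydrogen and is double-bonded to C4, and C4 is a methylene end with two hydrogens. The other arm is a propargyl chain: the methylene carbon C5 is bonded to O8 and to C3, and C3 is triple-bonded to C1. C3 carries no hydrogen and no group of its own. The one outside partner of C1 is a carbon of the cyclobutane ring, and that ring is the only substituent on the reacting atoms.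

Read along the chain, the reacting atoms run C1, C3, C5, O8, C6, C4. The two ends of this chain are the atoms that join: C4-C1 forms. In the middle of the chain, O8-C5 breaks. The other four bonds change order as drawn: C6-O8 rises to a double bond, C5-C3 rises to a double bond, C4-C6 drops to a single bond, and C3-C1 drops from a triple to a double bond. At the saddle point the reacting atoms form a six-membered ring. Every hydrogen stays on its carbon, and no bond of the cyclobutane ring changes.

The product has no ether link and holds two new groups. O8 is now the oxygen of an aldehyde at C6. C5 is the methylene end of an allene that runs through C3 to C1. C1 bears the cyclobutane ring and the methylene carbon C4, which links the allene to the aldehyde.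

B3LYP-D3(BJ)/def2-SVP for energies, geometries and harmonic frequencies alike, an ideal gas at 298.15 K and 1 atm; in this class one molecule passes through the saddle point, and barriers count from the reactant at its lowest located minimum. A Gibbs free energy of activation adds to the electronic barrier the changes in zero-point energy, thermal enthalpy and, times minus the temperature, entropy. 27.9 kcal/mol in electronic energy, 27.5 kcal/mol in free energy: a correction of -0.4 kcal/mol. 177 reactions counted for the class: a median correction of -0.6 kcal/mol, four in five between -1.4 kcal/mol and +0.5 kcal/mol; here it lies inside that range. Taking 0.6 kcal/mol off the electronic barrier of each of these reactions gave the one in free energy to within 1.1 kcal/mol in at least four cases in five: the margin to keep. Here: 27.9 kcal/mol less 0.6 kcal/mol leaves 27.3 kcal/mol, against 27.5 kcal/mol computed: 0.2 kcal/mol apart, inside the margin.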